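Notes to self, one step. The forecaster could see the structures and which bonds change, and it could see no number from any calculation. The reaction as drawn is `c1(cc2c(=O)c(C)c(oc2[c:5]([O-:1])c1CC)C)OC.C[CH2:4][Br:3]>>c1(C)c(C)oc2[c:5]([O:1][CH2:4]C)c(c(cc2c1=O)OC)CC.[Br-:3]`. Reading the drawing: O1 carries the negative charge and sits on C5 of the fused ring system, C4 is the methylene carbon of the bromoethane, and Br3 sits on C4. The bond O1-C4 forms and C4-Br3 breaks. The drawing shows a displacement of halide from an alkyl halide by an aryloxide.

The forecaster reasoned that the charge on O1 should spread into the ring and, mistakenly, on into the ring carbonyl (which is meta to O1 and so cannot take the charge by resonance), and that the neighbouring ring oxygen would pull on it. To the forecaster that made O1 a weak nucleophile for an oxyanion. It reasoned that the methyl group on C4 would add a small penalty. The forecaster judged that bromide should be only slightly more stable than such a spread-out anion, so the driving force would give little help. The forecaster concluded that the barrier should be clearly higher than for a simple alkoxide. With a weak nucleophile and little driving force, the transition state should be fairly central. The forecaster expected a clear stretch in C4-Br3 there. It reasoned that O1-C4 would stay fairly short, since a small oxygen should bind tightly once close. The forecaster then guessed a number for the barrier and a length for each of the two bonds at the saddle point.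

Now the calculation. The origin of both geometries and energies is the neural network potential OrbMol v2. The zero is the partners' complex, in gas-phase electronic energy, except where stated. This step comes out with a 13.5 kcal/mol barrier, and the blind guess of 20.0 kcal/mol for the barrier ended up 6.5 kcal/mol too high. The path was followed from a single initial conformer.

On to the saddle point itself, which has O1-C4-Br3 at 167° in the transition state. GFN2-xTB provided the Wiberg bond orders and the charges. Its bonds show O1-C4 with a bond order of 0.31 at the transition state and C4-Br3 with a bond order of 0.52, beside C5-O1 with a bond order of 1.32. As for the two partners, the substrate has given up charge at the saddle point, and the bromoethane has taken up charge at the transition state.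

Now the lengths. The reactant has C4-Br3 of length 1.98 Å at the reactant end of the path. The saddle point has C4-Br3 at 2.44 Å in the transition state. The forecast of 2.38 Å for C4-Br3 lay 0.06 Å too short.

The new bond comes next, and the product has O1-C4 of length 1.46 Å at the end of the path. The saddle point shows O1-C4 of length 2.08 Å in the transition state, and the guess of 2.00 Å for O1-C4 ended up 0.08 Å too short. The potential imitates ωB97M-V in def2-TZVPD.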